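Two bonds have to change in `C[C:8](=[O:3])[N:1](c1ccncc1)[SiH3:4]>>C/[C:8]([O:3][SiH3:4])=[N:1]\c1ccncc1`: Si4-O3 forms and Si4-N1 breaks. I read the two ends carefully. On the left, Si4 is bonded to N1, and O3 is the carbonyl oxygen on C8. On the right, Si4 is bonded to O3. N1-C8 rises to a double bond. C8-O3 drops to a single bond. C8 keeps its methyl group and N1 keeps its pyridine ring on both sides. As drawn, from left to right, this step is a 1,3-shift of a silyl group from nitrogen to oxygen.

Now I need a height for the saddle point between these two structures. But what do I mean by height? One saddle point can carry several numbers. Which kind of energy do I quote? Does the number move when I change that kind? Does it move when I keep the geometries and change the level? I fix my starting convention. Unless something else is named, an energy here is an electronic energy at ωB97M-V/def2-TZVP on geometries from B3LYP-D3(BJ)/def2-SVP in the gas phase, and a barrier is counted from the reactant at its lowest located minimum. The calculation gives a barrier in electronic energy above the reactant at its lowest located minimum at ωB97M-V/def2-TZVP//B3LYP-D3(BJ)/def2-SVP in the gas phase that comes to 10.2 kcal/mol. That is my reference number.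

Zero-point energy is my next stop. I write down a barrier in electronic energy with zero-point energy above the reactant at its lowest located minimum at ωB97M-V/def2-TZVP//B3LYP-D3(BJ)/def2-SVP in the gas phase that comes to 10.1 kcal/mol. Going from electronic energy to electronic energy with zero-point energy at B3LYP-D3(BJ)/def2-SVP in the gas phase moves the barrier, counted from the reactant at its lowest located minimum, by 0.1 kcal/mol, which counts as about the same.

The enthalpy of activation is the enthalpy of the saddle point minus that of the reactant, each being the electronic energy plus its zero-point and thermal terms. For this step I note a barrier in enthalpy above the reactant at its lowest located minimum at ωB97M-V/def2-TZVP//B3LYP-D3(BJ)/def2-SVP in the gas phase that comes to 9.6 kcal/mol. Going from electronic energy to enthalpy at B3LYP-D3(BJ)/def2-SVP in the gas phase moves the barrier, counted from the reactant at its lowest located minimum, by 0.6 kcal/mol, which counts as about the same.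

Now I move on to free energy. I record a barrier in free energy (harmonic, 1 atm) above the reactant at its lowest located minimum at ωB97M-V/def2-TZVP//B3LYP-D3(BJ)/def2-SVP in the gas phase that comes to 10.8 kcal/mol. Going from electronic energy to free energy (harmonic, 1 atm) at B3LYP-D3(BJ)/def2-SVP in the gas phase moves the barrier, counted from the reactant at its lowest located minimum, by 0.6 kcal/mol, which counts as about the same.

The low modes get their own treatment. I record a barrier in free energy (low modes after Grimme, 1 atm) above the reactant at its lowest located minimum at ωB97M-V/def2-TZVP//B3LYP-D3(BJ)/def2-SVP in the gas phase that comes to 10.6 kcal/mol. Going from electronic energy to free energy (low modes after Grimme, 1 atm) at B3LYP-D3(BJ)/def2-SVP in the gas phase moves the barrier, counted from the reactant at its lowest located minimum, by 0.4 kcal/mol, which counts as about the same.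

The standard state is the last switch. For the harmonic treatment I have a barrier in free energy (harmonic, 1 M) above the reactant at its lowest located minimum at ωB97M-V/def2-TZVP//B3LYP-D3(BJ)/def2-SVP in the gas phase that comes to 10.8 kcal/mol. Going from electronic energy to free energy (harmonic, 1 M) at B3LYP-D3(BJ)/def2-SVP in the gas phase moves the barrier, counted from the reactant at its lowest located minimum, by 0.6 kcal/mol, which counts as about the same. For the low-mode treatment I have a barrier in free energy (low modes after Grimme, 1 M) above the reactant at its lowest located minimum at ωB97M-V/def2-TZVP//B3LYP-D3(BJ)/def2-SVP in the gas phase that comes to 10.6 kcal/mol. Going from electronic energy to free energy (low modes after Grimme, 1 M) at B3LYP-D3(BJ)/def2-SVP in the gas phase moves the barrier, counted from the reactant at its lowest located minimum, by 0.4 kcal/mol, which counts as about the same.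

That settles the kinds of energy, so I turn to the levels. In the calculation, the barrier in electronic energy above the reactant at its lowest located minimum in the gas phase, always with the saddle point and the minima on both sides as optimised at B3LYP-D3(BJ)/def2-SVP, comes to 11.6 kcal/mol at B3LYP-D3(BJ)/def2-SVP, 9.4 kcal/mol at B3LYP/6-31G(d), 10.6 kcal/mol at M06-2X/6-31G(d), 11.0 kcal/mol at ωB97X-D/def2-TZVP and 10.2 kcal/mol at ωB97M-V/def2-TZVP. I take two shifts one at a time. Set against B3LYP-D3(BJ)/def2-SVP, B3LYP/6-31G(d)//B3LYP-D3(BJ)/def2-SVP lowers the barrier, counted from the reactant at its lowest located minimum, by 2.2 kcal/mol, both in electronic energy in the gas phase. Set against B3LYP-D3(BJ)/def2-SVP, ωB97X-D/def2-TZVP//B3LYP-D3(BJ)/def2-SVP moves the barrier, counted from the reactant at its lowest located minimum, by 0.6 kcal/mol, which counts as about the same, both in electronic energy in the gas phase.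

Where does the step lead? The step shows a 1.4 kcal/mol reaction energy in electronic energy between the minima at the two ends of the path at B3LYP-D3(BJ)/def2-SVP in the gas phase. It ends with a -0.1 kcal/mol reaction energy in electronic energy between the minima at the two ends of the path at ωB97M-V/def2-TZVP//B3LYP-D3(BJ)/def2-SVP in the gas phase.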